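Which bonds have to be made and broken in `[N-:5]=[N+:7]=[O:3].C[C:9]#[C:1]c1ccco1>>C[c:9]1[n:5][n:7][o:3][c:1]1-c1ccco1`?

The step drawn here, read from left to right, is a 1,3-dipolar cycloaddition of nitrous oxide to an alkyne. Two bonds have to be made, O3-C1 and N5-C9, and each of them joins one molecule to the other. No atom leaves, and no pair of bonded atoms comes apart altogether, so what is lost here is multiple bonding. O3-N7, drawn double on the left, drops to a single bond, and C1-C9, drawn triple on the left, drops to a double bond. Neither new bond touches N7.

Now take the molecules one side at a time. On the left stand two separate molecules. The first, `[N-:5]=[N+:7]=[O:3]`, is a chain of three atoms with N7 in the middle, O3 at one end and N5 at the other; N5 bears the formal negative charge and N7 the formal positive one. The second, `C[C:9]#[C:1]c1ccco1`, is the alkyne. Its C9 carries a methyl group, and its C1 carries a furan ring, attached through the ring carbon next to the furan oxygen. On the right stands a single molecule, `C[c:9]1[n:5][n:7][o:3][c:1]1-c1ccco1`, with no formal charges. Its new five-membered ring runs from O3 through N7, N5, C9 and C1 and closes back on O3.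

The geometries, the harmonic frequencies and the energies all come from one level, B3LYP-D3(BJ)/def2-SVP in the gas phase; throughout this class two molecules become one; both reaction energies are differences between the separate, relaxed molecules of the two sides, product side less reactant side; 298.15 K, every species an ideal gas at 1 atm; the entropy term means minus the temperature times the entropy of the product side less that of the reactant side, so lost entropy shows as a plus. In electronic energy the reaction energy is -44.4 kcal/mol, in free energy -29.9 kcal/mol: this step's correction comes to +14.5 kcal/mol. Two molecules end as one, so free motion has turned into vibration: the entropy term alone comes to +12.5 kcal/mol; beside the entropy term stands +2.0 kcal/mol of zero-point energy and thermal enthalpy. Taking every class together, over 30,148 computed steps in which two molecules become one, none larger than 28 non-hydrogen atoms, the middle one of the corrections is +18.1 kcal/mol; four in five stay between +16.0 kcal/mol and +19.8 kcal/mol; so the rule by the count of molecules reads, for a step of no known class: its electronic reaction energy plus 18.1 kcal/mol, with 2.1 kcal/mol as the margin. That margin comes from the classes counted, most of them cycloadditions, and does not hold for every class: many steps that join two molecules add only about 15 kcal/mol. For the 119 steps counted in this class alone the correction has a median of +15.0 kcal/mol and spans +14.5 kcal/mol to +16.3 kcal/mol in four cases of five; this step's own correction lies at the lower end of that range. Knowing the class sharpens the estimate: add 15.0 kcal/mol to the electronic reaction energy of a further step to reach the one in free energy, margin 1.3 kcal/mol, and at least four in five of the counted corrections lie that near the median; such a margin covers the correction alone and says nothing of how accurate either reaction energy is. Here the rule by the count of molecules yields -26.3 kcal/mol and the calculation -29.9 kcal/mol: a gap of 3.6 kcal/mol, outside that rule's margin of 2.1 kcal/mol. The class's rule yields -44.4 kcal/mol plus 15.0 kcal/mol, that is -29.4 kcal/mol, and leaves 0.5 kcal/mol to the computed -29.9 kcal/mol: inside the class's margin of 1.3 kcal/mol; of the two the class's rule lands nearer.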